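Which way round does a diene with a trifluoromethyl group add to a dienophile with a formyl group, and how high is the barrier each way?

Let us begin with what the drawing gives us. The diene is `FC(F)(F)[C:2]([CH:7]=[CH2:3])=[CH2:1]`. The trifluoromethyl group sits on C2, an inner carbon of the diene, and C2 is joined to the methylene end C1. The other inner carbon, C7, carries a hydrogen and is joined to the methylene end C3. The dienophile is `C[C:6](C=O)=[CH2:4]`. Its C6 carries a methyl group and the formyl group, and C4 is a bare methylene end. So each molecule has two ends that differ from each other, and the ends can pair in two ways.

One pairing runs like this: `FC(F)(F)[C:2]([CH:7]=[CH2:3])=[CH2:1].C[C:6](C=O)=[CH2:4]>>C[C@@:6]1(C=O)[CH2:3][CH:7]=[C:2](C(F)(F)F)[CH2:1][CH2:4]1`. C3-C6 and C1-C4 are the new bonds, and a six-membered ring closes with C2 and C6 three bonds apart either way round it. That is the para product. The other pairing is `FC(F)(F)[C:2]([CH:7]=[CH2:3])=[CH2:1].C[C:6](C=O)=[CH2:4]>>C[C@@:6]1(C=O)[CH2:1][C:2](C(F)(F)F)=[CH:7][CH2:3][CH2:4]1`. Here C3-C4 and C1-C6 are the new bonds, and C2 and C6 are two bonds apart through C1, which is the meta product. Either pairing does this to the old bonds: C7-C2 rises to a double bond, C3-C7 drops to a single bond, C2-C1 drops to a single bond, and C6-C4 drops to a single bond.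

Each pairing splits once more, by name. On an endo path the formyl group on the dienophile points towards the diene's two inner carbons, and on an exo path away from them. That makes four paths: exo para, endo meta, exo meta and endo para. At each transition state the reacting atoms form a ring of six atoms.

Three things are open. At each transition state, how long are the two new bonds, and how far have they come? How high is each barrier? And can the four paths be told apart?

Keep one convention in mind for progress along a bond: the bond orders are of Wiberg's kind, in the IAO basis, at B3LYP-D3(BJ)/def2-SVP.

Begin with the exo para path. Its optimised structure has C3-C6 at 2.63 Å and C1-C4 at 2.05 Å at the transition state of the exo para path. In bond order, C3-C6 has covered 21% of the way to its product bond order, and C1-C4 has covered 46% of the way to its product bond order.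

Turn to the endo meta path, with the other pairing of ends. Its saddle point has C3-C4 at 2.09 Å and C1-C6 at 2.59 Å at the transition state of the endo meta path. Here C3-C4 has covered 44% of the way to its product bond order, and C1-C6 has covered 20% of the way to its product bond order.

The exo meta path makes those same two bonds, and the calculation has C3-C4 at 2.09 Å and C1-C6 at 2.53 Å at the transition state of the exo meta path. For progress, C3-C4 has covered 44% of the way to its product bond order, and C1-C6 has covered 24% of the way to its product bond order.

The endo para path goes back to the para pairing, and its structure shows C3-C6 at 2.69 Å and C1-C4 at 2.05 Å at the transition state of the endo para path. Along these bonds, C3-C6 has covered 18% of the way to its product bond order, and C1-C4 has covered 46% of the way to its product bond order.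

Now for the heights. Unless something else is named, an energy here is an electronic energy at ωB97M-V/def2-TZVP on geometries from B3LYP-D3(BJ)/def2-SVP in the gas phase and a barrier is counted from the separated molecules. With that settled, lay the four paths out: in rising order of the barrier in electronic energy above the separated molecules at ωB97M-V/def2-TZVP//B3LYP-D3(BJ)/def2-SVP in the gas phase: the exo meta path, 18.1 kcal/mol, and the exo para path, 18.1 kcal/mol, and the endo meta path, 18.4 kcal/mol, and the endo para path, 18.4 kcal/mol, about the same. For the two exo paths, the barrier in electronic energy above the separated molecules at ωB97M-V/def2-TZVP//B3LYP-D3(BJ)/def2-SVP in the gas phase of the exo meta path and that of the exo para path lie 0.0 kcal/mol apart, which counts as about the same. Within the meta pairing, the barrier in electronic energy above the separated molecules at ωB97M-V/def2-TZVP//B3LYP-D3(BJ)/def2-SVP in the gas phase of the exo meta path and that of the endo meta path lie 0.3 kcal/mol apart, which counts as about the same. Between the two paths that differ in both names, the barrier in electronic energy above the separated molecules at ωB97M-V/def2-TZVP//B3LYP-D3(BJ)/def2-SVP in the gas phase of the exo meta path and that of the endo para path lie 0.3 kcal/mol apart, which counts as about the same. The series as a whole comes to a range of 0.3 kcal/mol between the lowest and the highest value of the barrier in electronic energy above the separated molecules at ωB97M-V/def2-TZVP//B3LYP-D3(BJ)/def2-SVP in the gas phase in the series. The exo meta path and the exo para path lie too close to name a winner.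

Can the transition states still be told apart by their new bonds? Take them one pairing at a time. On the para side, at the transition state of the exo para path, C3-C6 is less advanced than C1-C4, and at the transition state of the endo para path, C1-C4 is further along than C3-C6. On the meta side, at the transition state of the endo meta path, C3-C4 is further along than C1-C6, and at the transition state of the exo meta path, C3-C4 is further along than C1-C6.

Where does each transition state stand along its path? The transition state is early in all four paths.

And what about the products at the end of each path? In rising order of the reaction energy in electronic energy between the separate, relaxed molecules of the two sides at ωB97M-V/def2-TZVP//B3LYP-D3(BJ)/def2-SVP in the gas phase: the endo meta path, -47.0 kcal/mol, and the exo meta path, -47.0 kcal/mol, and the endo para path, -46.6 kcal/mol, and the exo para path, -46.6 kcal/mol, about the same.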